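In `c1c(NC(=O)C(=O)NC2C[CH2:7][N:5](C(C)C)CC2)cc(F)c(c1)Cl.c12ccccc2C([N:3]([O:8])C1=O)=O>>C(=O)(C(Nc1ccc(c(c1)F)Cl)=O)N[C@H]1C[CH:7][N:5](C(C)C)CC1.c1cc2c(cc1)C(=O)[N:3]([OH:8])C2=O`, the hydrogen H7 sits on C7, a ring carbon bonded directly to the ring nitrogen N5, and N5 carries an isopropyl group. The other ring neighbour of C7 is a methylene group, and that methylene is bonded to the ring carbon bearing the amide chain. This chain holds two adjacent carbonyl groups and ends at an amide nitrogen on a benzene ring with chlorine and fluorine substituents. None of these atoms of the chain is bonded to C7.

The phthalimide oxyl offers O8, an oxygen with one bond, to N3. Two carbonyl groups flank N3, and the imide ring is fused to a benzene ring.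

As drawn, the step is a hydrogen atom transfer to the phthalimide N-oxyl radical.

Reading across the arrow, C7-H7 breaks and H7-O8 forms. In the products, C7 is a carbon radical centre beside N5, and O8 is the oxygen of a hydroxyl group on N3. The amide chain, the isopropyl group and the imide carbonyl groups keep their connections on both sides.

This drawing leaves several matters open. How far does H7 stand from C7 and from O8 at the saddle? N5-C7 and N3-O8 are drawn as single bonds on both sides, so do their lengths differ among the three structures? And what does the transfer cost?

The calculated structures carry C7-H7 at 1.09 Å at the start of the path, and H7-O8 at 1.50 Å and C7-H7 at 1.19 Å at the saddle point. On the oxygen side, the hydroxyl group of the product has H7-O8 of length 0.99 Å at the end of the path.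

Next to the reacting carbon, the substrate and its radical show N5-C7 of length 1.47 Å at the start of the path, N5-C7 at 1.40 Å at the saddle and N5-C7 at 1.38 Å at the path's end. On the partner, the corresponding three structures have N3-O8 at 1.25 Å at the reactant end of the path, N3-O8 at 1.31 Å at the saddle point and N3-O8 at 1.37 Å at the path's product end.

These lengths describe the geometries alone, and the question of cost remains. What is the barrier, and where does the step end? For the answer, energies are gas-phase free energy (low modes treated after Grimme, at 298 K and 1 atm), counted from the complex of the two partners. The source of both geometries and energies is a neural network potential named OrbMol v2. The potential was fitted to ωB97M-V with def2-TZVPD. Each electronic energy carries a correction from a small network taught on related steps at the potential's target DFT level.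

The hydrogen transfer from C7 to O8 has a barrier of 13.2 kcal/mol. The step as drawn, with its carbon radical and its hydroxyl group, carries an energy change of 3.6 kcal/mol between the minima at either end, the products lying together as one complex. Just one starting conformer and arrangement of the partners was followed. The thermal terms come from the uncorrected potential.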